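`C[C@@H:9]1[CH:1]=[C:6](c2ncco2)[CH2:3][C:7](=O)[O:8]1`

A methyl group sits on C9 and an oxazolyl group sits on C6. C9 also carries one hydrogen and is bonded to the ring oxygen O8 on one side and to C1 on the other. C1 is joined by a double bond to C6, the carbon that bears the oxazolyl group. Next to C6 stands C3, a methylene carbon, and C3 is bonded to C7, the carbonyl carbon. C7 bears its carbonyl oxygen and closes the ring through O8. The starting molecule is thus a six-membered ring with one oxygen among its members. The step as drawn is `C[C@@H:9]1[CH:1]=[C:6](c2ncco2)[CH2:3][C:7](=O)[O:8]1>>C/[CH:9]=[CH:1]\[C:6](c1ncco1)=[CH2:3].O=[C:7]=[O:8]`.

The step drawn here, read from left to right, is a retro-hetero-Diels-Alder loss of carbon dioxide from a 3,6-dihydro-2-pyranone to a diene.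

Which bonds have to change? Two bonds break: C3-C7 and C9-O8. C3-C6 rises to a double bond, C1-C9 rises to a double bond, and O8-C7 gains double-bond character. C6-C1 drops to a single bond. The four carbons C9, C1, C6 and C3 make up the chain of the diene `[CH2:3]=[C:6](/[CH:1]=[CH:9]\C)c1ncco1`, with the methyl group at C9 and the oxazolyl group at C6. C7 and its two oxygens leave as `O=C=O`.

What would one expect from these structures alone? The forecaster expected a single cyclic transition state with no intermediate on the way. The path should then run in one stage.

Which of the two breaking bonds should give way ahead of the other? The forecaster reasoned that stretching the allylic bond C9-O8 would put positive character on C9. It expected the neighbouring double bond to spread that character out. O8 should meanwhile gain carboxylate-like character on the departing fragment. The forecaster reasoned that the plain carbon-carbon single bond C3-C7 would open only once the double bond had shifted. C9-O8 should therefore stretch ahead of C3-C7, with the carboxylate end pulling away and the carbon-carbon bond following.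

How far along should the transition state lie, and how high? The forecaster argued that losing a small stable molecule from the ring would be hard. It reasoned that both bonds would have to be largely broken before the new conjugation was felt. A late transition state should follow, past the midpoint and with both bonds appreciably stretched. The forecaster guessed a figure for the barrier from the same reasoning.

Now the calculation takes over, and the level is B3LYP-D3(BJ)/def2-SVP in the gas phase and the energies are given in electronic energy, unless something else is named; a barrier is counted from the minimum at the reactant end of the path. By bond order is meant the Wiberg bond order in the IAO basis, by charge the IAO charge. How many stages does the profile have? The blind forecast that the path would run in one stage holds: the path runs in one stage.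

What do the two breaking bonds look like at the start of the stretch in which the bonds change? At 1% of the stretch of the path in which the bonds change the electronic energy at B3LYP-D3(BJ)/def2-SVP in the gas phase is 11.5 kcal/mol above the minimum at the reactant end of the path, with C3-C7 at 1.52 Å (bond order 0.94), C9-O8 at 1.60 Å (0.83).

Where is the top of the climb? The transition state comes at 55% of the stretch of the path in which the bonds change. The blind forecast that the transition state would be late does not hold: judged by how far the bond changes have come, the transition state is central. The same two bonds are the things to look at on the saddle point. At 55% of the stretch of the path in which the bonds change the electronic energy at B3LYP-D3(BJ)/def2-SVP in the gas phase is 41.5 kcal/mol above the minimum at the reactant end of the path, with C3-C7 at 1.74 Å (bond order 0.65), C9-O8 at 2.28 Å (0.22). At 55% of that stretch the path is not yet at its end: the energy there lies 39.5 kcal/mol above the minimum at the product end of the path. The step comes with a reaction energy of 2.0 kcal/mol in electronic energy between the minima at the two ends of the path at B3LYP-D3(BJ)/def2-SVP in the gas phase.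

How high is the climb to the saddle point? It comes out as a barrier in electronic energy above the minimum at the reactant end of the path at B3LYP-D3(BJ)/def2-SVP in the gas phase that comes to 41.5 kcal/mol. Beside it stands a barrier in electronic energy above the minimum at the reactant end of the path at ωB97M-V/def2-TZVP//B3LYP-D3(BJ)/def2-SVP in the gas phase that comes to 49.0 kcal/mol. The blind forecast of 36.0 kcal/mol for the barrier in electronic energy above the minimum at the reactant end of the path at B3LYP-D3(BJ)/def2-SVP in the gas phase was 5.5 kcal/mol too low.

Do the two bonds change together or one after the other? C9-O8 is half changed at 39% of the stretch of the path in which the bonds change, and C3-C7 is half changed at 65% of that stretch. C9-O8 is further along than C3-C7 at the transition state. On the sequence, the blind forecast that C9-O8 would change before C3-C7 along the path holds: along the path C9-O8 changes before C3-C7.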